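`CC(C)[C@@:6](c1ccncc1)([C:5](=[O:7])[O-:9])[N+:2](=O)[O-]`

The question is how high the barrier of this step lies, and what that number means when one saddle point can be quoted in several kinds of energy. C6 bears four groups: an isopropyl group, a pyridine ring, the nitro group through N2, and the carboxylate carbon C5. C5 carries O7 as its carbonyl oxygen and O9 as the oxygen with the formal negative charge. The step as drawn is `CC(C)[C@@:6](c1ccncc1)([C:5](=[O:7])[O-:9])[N+:2](=O)[O-]>>CC(C)[C:6](c1ccncc1)=[N+:2]([O-])[O-].[C:5](=[O:7])=[O:9]`. The step drawn here, read from left to right, is a loss of carbon dioxide from a nitroacetate anion. The drawing shows C5-C6 as the bond that breaks, and C5 departs with O7 and O9 as carbon dioxide. C6-N2 rises to a double bond in the anionic product while the double bond from N2 to oxygen drops to a single bond, and O9-C5 rises to a double bond in the carbon dioxide.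

From these structures, the forecaster reasoned that the barrier would depend on how well C6 accommodates the negative charge as the bond lengthens. The forecaster expected the nitro group to take up the electron pair directly. It reasoned that the charge would end up mainly on the two nitro oxygens. In the forecaster's view the pyridine ring would spread the charge further. The forecaster judged that the continuum would stabilize both anionic ends comparably. It reasoned that the saddle point would already feel much of the stabilization of the product. For the overall energy, one would expect carbon dioxide and the delocalized product anion to outweigh the sacrificed carbon-carbon bond. The forecaster concluded that the step would run downhill in electronic energy.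

The setting, unless another is named: electronic energy, ωB97M-V/def2-TZVP//B3LYP-D3(BJ)/ma-def2-SVP (with p functions on hydrogen), a conductor-like polarizable continuum model of water, with a barrier measured from the reactant at its lowest located minimum; the geometries were optimised in that medium too. The calculation assigns the step a barrier that comes to 16.2 kcal/mol in electronic energy above the reactant at its lowest located minimum at ωB97M-V/def2-TZVP//B3LYP-D3(BJ)/ma-def2-SVP (with p functions on hydrogen) in a conductor-like polarizable continuum model of water. The blind forecast of 17.0 kcal/mol for the barrier in electronic energy above the reactant at its lowest located minimum at ωB97M-V/def2-TZVP//B3LYP-D3(BJ)/ma-def2-SVP (with p functions on hydrogen) in a conductor-like polarizable continuum model of water came out 0.8 kcal/mol too high, which counts as a hit.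

The same saddle point can now be taken through the other kinds of energy. With zero-point energy the step has a barrier that comes to 14.8 kcal/mol in electronic energy with zero-point energy above the reactant at its lowest located minimum at ωB97M-V/def2-TZVP//B3LYP-D3(BJ)/ma-def2-SVP (with p functions on hydrogen) in a conductor-like polarizable continuum model of water. Enthalpy gives it a barrier that comes to 15.0 kcal/mol in enthalpy above the reactant at its lowest located minimum at ωB97M-V/def2-TZVP//B3LYP-D3(BJ)/ma-def2-SVP (with p functions on hydrogen) in a conductor-like polarizable continuum model of water. The harmonic treatment of free energy leaves the step with a barrier that comes to 15.0 kcal/mol in free energy (harmonic, 1 atm) above the reactant at its lowest located minimum at ωB97M-V/def2-TZVP//B3LYP-D3(BJ)/ma-def2-SVP (with p functions on hydrogen) in a conductor-like polarizable continuum model of water. The treatment of low modes after Grimme gives each vibration an entropy between that of a harmonic oscillator and that of a free rotor, closer to the rotor the softer the vibration, while zero-point energy and enthalpy stay harmonic. That treatment gives the step a barrier that comes to 14.7 kcal/mol in free energy (low modes after Grimme, 1 atm) above the reactant at its lowest located minimum at ωB97M-V/def2-TZVP//B3LYP-D3(BJ)/ma-def2-SVP (with p functions on hydrogen) in a conductor-like polarizable continuum model of water. The standard state comes next, and the harmonic treatment there has a barrier that comes to 15.0 kcal/mol in free energy (harmonic, 1 M) above the reactant at its lowest located minimum at ωB97M-V/def2-TZVP//B3LYP-D3(BJ)/ma-def2-SVP (with p functions on hydrogen) in a conductor-like polarizable continuum model of water. The low-mode treatment has a barrier that comes to 14.7 kcal/mol in free energy (low modes after Grimme, 1 M) above the reactant at its lowest located minimum at ωB97M-V/def2-TZVP//B3LYP-D3(BJ)/ma-def2-SVP (with p functions on hydrogen) in a conductor-like polarizable continuum model of water.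

What remains is where the step leads. The path closes on a 5.3 kcal/mol reaction energy in electronic energy between the minima at the two ends of the path at ωB97M-V/def2-TZVP//B3LYP-D3(BJ)/ma-def2-SVP (with p functions on hydrogen) in a conductor-like polarizable continuum model of water. The same two minima give a 1.9 kcal/mol reaction energy in electronic energy between the minima at the two ends of the path at B3LYP-D3(BJ)/ma-def2-SVP (with p functions on hydrogen) in a conductor-like polarizable continuum model of water. The step has an 8.5 kcal/mol reaction energy in electronic energy between the separate, relaxed molecules of the two sides at ωB97M-V/def2-TZVP//B3LYP-D3(BJ)/ma-def2-SVP (with p functions on hydrogen) in a conductor-like polarizable continuum model of water. The blind forecast of -6.0 kcal/mol for the reaction energy in electronic energy between the separate, relaxed molecules of the two sides at ωB97M-V/def2-TZVP//B3LYP-D3(BJ)/ma-def2-SVP (with p functions on hydrogen) in a conductor-like polarizable continuum model of water came out 14.5 kcal/mol too low.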